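`CC(=O)[CH:2]=[N+:3]=[N-:8].FC(F)(F)[C:9]#[N:6]`

An acetyl group sits on C2 of `CC(=O)[CH:2]=[N+:3]=[N-:8]`, the carbon end of its diazo unit, and a trifluoromethyl group sits on C9 of `FC(F)(F)[C:9]#[N:6]`, the carbon of its cyano group. In the diazo unit, N3 bears a formal positive charge and the terminal N8 a formal negative charge, while C2 also carries one hydrogen; N6 is the terminal nitrogen of the cyano group. The reaction as drawn is `CC(=O)[CH:2]=[N+:3]=[N-:8].FC(F)(F)[C:9]#[N:6]>>CC(=O)[C@H:2]1[N:3]=[N:8][N:6]=[C:9]1C(F)(F)F`. As drawn, from left to right, this step is a 1,3-dipolar cycloaddition of a diazo compound to a cyano group. The left-hand side holds two molecules and the right-hand side holds one, `CC(=O)[C@H:2]1[N:3]=[N:8][N:6]=[C:9]1C(F)(F)F`, a ring of five atoms. C2, N3 and N8 come into that ring from the diazo compound, and C9 and N6 from the cyano compound. Two bonds are new on the product side. C2-C9 forms between the carbon end of the diazo unit and the cyano carbon, and N8-N6 forms between the two terminal nitrogens. No bond of the two reactants is gone altogether. C2-N3 drops to a single bond, and C9-N6 drops to a double bond. The formal charges on N3 and N8 are gone from the drawing of the product. The acetyl and trifluoromethyl groups now stand on neighbouring ring atoms, joined through C2-C9. C2 is the one ring atom with four single bonds, and it is drawn as a stereocentre. A single level serves throughout, B3LYP-D3(BJ)/def2-SVP in the gas phase, for geometries and harmonic frequencies too; both reaction energies are differences between the separate, relaxed molecules of the two sides, product side less reactant side; in this class two molecules become one; each species counts as an ideal gas at 1 atm, 298.15 K. In electronic energy the reaction energy is -9.6 kcal/mol, in free energy 5.9 kcal/mol: this step's correction comes to +15.5 kcal/mol. +13.2 kcal/mol is the entropy term by itself: two freely moving molecules have become one, which trades translation and rotation for vibration; beside the entropy term stands +2.3 kcal/mol of zero-point energy and thermal enthalpy. Whatever the class, over 22,021 computed steps in which two molecules become one, the largest with 28 non-hydrogen atoms, the correction has a median of +18.1 kcal/mol, and four in five lie between +16.1 kcal/mol and +19.7 kcal/mol; for a step whose class is not counted, that gives: electronic reaction energy plus 18.1 kcal/mol, margin 2.0 kcal/mol. That margin comes from the classes counted, most of them cycloadditions, and does not hold for every class: many steps that join two molecules add only about 15 kcal/mol. For the 63 steps counted in this class alone the correction has a median of +17.2 kcal/mol and spans +15.9 kcal/mol to +17.8 kcal/mol in four cases of five; this step lies under that range. Knowing the class sharpens the estimate: add 17.2 kcal/mol to the electronic reaction energy of a further step to reach the one in free energy, margin 1.3 kcal/mol, that range's farthest reach from its median; both margins are on the correction between the two kinds of energy, neither on the level's own error. Worked on this step, the rule by the count of molecules gives 8.5 kcal/mol; computed: 5.9 kcal/mol; 2.6 kcal/mol apart, outside the count's margin of 2.0 kcal/mol. Worked with the class's median, -9.6 kcal/mol plus 17.2 kcal/mol comes to 7.6 kcal/mol, 1.7 kcal/mol from the computed 5.9 kcal/mol, outside the class's margin of 1.3 kcal/mol; the nearer estimate is the class's.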